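Ring atoms and a single hydrogen are all that sit on or next to the reacting atoms: `c1cn[n:8][cH:3]c1>>c1[cH+]c[c-:3][nH:8]n1`. A hydrogen-nitrogen bond forms and a carbon-hydrogen bond breaks: this step and the other members of its class, steps that start from one molecule, taken from two public data sets and computed anew, share this pattern of bonds. In the steps of one class the same bonds change and the same ones share an atom; the members have at most 9 non-hydrogen atoms. The reactant is pyridazine, a neutral six-membered ring of four carbons and two neighbouring nitrogens, with hydrogen as the only thing attached to the ring, one on each carbon. C3 is the ring carbon bonded directly to N8, and H3 is the hydrogen it bears. The other ring neighbour of C3 is a carbon with a hydrogen of its own. N8 carries no hydrogen in the reactant, and its two ring neighbours are C3 and the second nitrogen. The two reacting atoms are directly bonded, so H3 goes from one ring atom to the atom next to it: C3-H3 breaks and N8-H3 forms. The drawn product is neutral overall and carries two formal charges, and those charges are what is new in it. C3 now bears a formal negative charge and no hydrogen, N8 bears the former H3, and the formal positive charge stands on a ring carbon two atoms along from C3, reached through the unlabelled carbon next to it. That positive carbon has a hydrogen and is bonded to neither reacting atom. B3LYP-D3(BJ)/def2-SVP, gas phase, for energies, geometries and harmonic frequencies alike; in this class one molecule passes through the saddle point, and both barriers count from the minimum at the reactant end of the path. A barrier with zero-point energy is the electronic barrier plus the change in the energy that vibrations retain at absolute zero. This step's barrier is 83.2 kcal/mol in electronic energy and 78.9 kcal/mol with zero-point energy: a correction of -4.3 kcal/mol. 197 steps of the class are counted: their median correction is -3.7 kcal/mol, and four of five run from -4.3 kcal/mol to -3.2 kcal/mol; this step's correction lies at the lower end of that range. To estimate a further step of this class, take 3.7 kcal/mol off its electronic barrier and expect to be within 0.6 kcal/mol, as for at least four in five counted steps. For this step the median correction gives 79.5 kcal/mol, the computed barrier 78.9 kcal/mol: a gap of 0.6 kcal/mol, inside the margin.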